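The forecaster could see the two structures, the bonds that change, the level and the medium, but it could see no number of the calculation. The reaction as drawn is `C[S@@:5](=O)[O:3][CH2:4][C:7](c1ccccc1Cl)=[CH2:1]>>C[S@:5](=O)([CH2:1][C:7](c1ccccc1Cl)=[CH2:4])=[O:3]`. The step drawn here, read from left to right, is a [2,3] rearrangement of an allyl sulfinate to an allyl sulfone.

On the left, S5 carries a methyl group and a doubly bonded oxygen, and it is singly bonded to O3. O3 is bonded to the methylene carbon C4, and C4 is bonded to C7. C7 bears the ortho-chlorophenyl group and is joined by a double bond to the terminal methylene carbon C1. On the right, S5 carries the same methyl group, the same oxygen, O3 as a second doubly bonded oxygen, and C1. The bond C1-S5 forms and C4-O3 breaks. C1-C7 drops to a single bond, C7-C4 rises to a double bond, and O3-S5 gains double-bond character. S5, O3, C4, C7 and C1 are the reacting atoms, and at the transition state they form a ring of five atoms.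

The forecaster reasoned that the sulfone would be considerably more stable than the isomeric sulfinate ester, and that the step would be clearly exothermic. From this it expected an early transition state, closer to the sulfinate than to the sulfone. In such a structure the carbon-oxygen bond should be stretched, and the new carbon-sulfur bond should still be long. The forecaster thought the ortho-chlorophenyl group on C7 would slightly stabilize partial positive character on the allyl fragment, and that the sulfur lone pair would be a good nucleophile toward C1. The forecaster argued that reaching the transition state would still cost energy, because the carbon-oxygen bond would have to break and the sulfur would have to change its geometry toward tetrahedral.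

The calculation locates a saddle point with a single imaginary frequency of 341i cm-1. Along the path the bonds change in one stage.

Energies come next. The level is B3LYP-D3(BJ)/def2-TZVP//B3LYP-D3(BJ)/def2-SVP in the gas phase and the energies are given in electronic energy, unless something else is named; a barrier is counted from the reactant at its lowest located minimum. The overall change appears as a reaction energy in electronic energy between the separate, relaxed molecules of the two sides at B3LYP-D3(BJ)/def2-TZVP//B3LYP-D3(BJ)/def2-SVP in the gas phase that comes to -11.9 kcal/mol. For the climb to the transition state the calculation yields a barrier in electronic energy above the reactant at its lowest located minimum at B3LYP-D3(BJ)/def2-TZVP//B3LYP-D3(BJ)/def2-SVP in the gas phase that comes to 30.1 kcal/mol. The blind forecast of 26.0 kcal/mol for the barrier in electronic energy above the reactant at its lowest located minimum at B3LYP-D3(BJ)/def2-TZVP//B3LYP-D3(BJ)/def2-SVP in the gas phase came out 4.1 kcal/mol too low.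

The geometry of the saddle point is the next question, and the new bond comes up for inspection now. The sulfone at the end of the path has C1-S5 at 1.82 Å at the product end of the path, and the optimised saddle point has C1-S5 at 2.49 Å at the transition state. The forecast of 2.35 Å for C1-S5 came out 0.14 Å too short, which counts as a hit.

The breaking bond is the counterpart. The sulfinate starts from C4-O3 at 1.43 Å at the reactant end of the path, and the saddle point has C4-O3 at 2.05 Å at the transition state. The forecast of 2.05 Å for C4-O3 came out exactly right, which counts as a hit.

Distances alone leave open how far each bond has travelled, and bond orders and charges address that. Charges are IAO charges and bond orders are Wiberg bond orders in the IAO basis, at B3LYP-D3(BJ)/def2-SVP. The two drawn changes appear as C1-S5 with a bond order of 0.25 at the transition state and C4-O3 with a bond order of 0.37. Within the ring stand C7-C4 with a bond order of 1.39, C1-C7 with a bond order of 1.44 and O3-S5 with a bond order of 1.01.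

The charges on the ring's oxygen and sulfur can be compared between the two points. The path begins with -0.57 e on O3 at the reactant end of the path, and the saddle point has -0.75 e on O3 at the transition state. The sulfur shows 1.23 e on S5 at the reactant end of the path, and the saddle point has 1.46 e on S5 at the transition state.

The motion across the saddle point is a further measure. C4-O3 makes up 83% of the stretching of the two forming and breaking bonds in the imaginary mode, while C1-S5 makes up 17% of the stretching of the two forming and breaking bonds in the imaginary mode.

Bond orders also give a scale of progress. C1-S5 stands at 33% of its change in bond order at the transition state, and C4-O3 stands at 61% of its change in bond order. At the transition state, C4-O3 is further along than C1-S5, and along the path C1-S5 lags behind C4-O3. On average the two forming and breaking bonds stand at 47% of their change in bond order at the transition state. The blind forecast that the transition state would be early does not hold: this is a central transition state.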